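`C=C[N:6]=[N+:3]=[N-:9].CC(=O)[C:2](C)=[CH2:1]>>C=C[N:6]1[N:3]=[N:9][C@@:2](C)(C(C)=O)[CH2:1]1`

`C=C[N:6]=[N+:3]=[N-:9].CO[C:2](C)=[CH2:1]>>C=C[N:6]1[N:3]=[N:9][C@@:2](C)(OC)[CH2:1]1`

The two reactions shown share their class: either one, taken from left to right as drawn, is a 1,3-dipolar cycloaddition of an azide to an alkene.

Same in the acetyl member and the methoxy member: the left-hand side has two molecules, and one of them is the identical azide, with a vinyl group on N6 at the end of the chain N6, N3, N9, a formal plus charge on N3 and a formal minus charge on N9. The other molecule is an alkene with a methylene end, C1, double-bonded to C2, and C2 also carries a methyl group. The right-hand side is one molecule in each member, with a five-membered ring running N6, N3, N9, C2, C1. Two new bonds appear there: N6-C1 forms and N9-C2 forms. N6-N3 drops to a single bond, C1-C2 drops to a single bond, and the formal charges on N3 and N9 are gone. No connection between atoms is lost.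

The one changed group: the acetyl member has an acetyl group on C2, joined through its carbonyl carbon, and the methoxy member has a methoxy group on C2, joined through its oxygen. On the left-hand side that group is attached to C2 of the double bond, directly on an atom whose bonds change. On the right-hand side it is attached to that same C2, now a ring member.

A difference of 1.0 kcal/mol or less is too close to call; above that, the lower reaction energy is the more negative or less positive one; the reaction energies compared are electronic ones, from the single level B3LYP-D3(BJ)/def2-SVP; right-hand side less left-hand side, taken between the separate, relaxed molecules of the two sides: that is either member's reaction energy; in the solvent model no structure is relaxed again: reactants and products stand as optimised in the gas phase.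

In the gas phase the reaction energy of the acetyl member is -29.8 kcal/mol and that of the methoxy member -27.7 kcal/mol: the acetyl member is lower in reaction energy by 2.1 kcal/mol.

Taken in a conductor-like polarizable continuum model of toluene, the reaction energy is -30.1 kcal/mol in the acetyl member's case and -28.6 kcal/mol in the methoxy member's: the acetyl member is lower in reaction energy by 1.5 kcal/mol.

Run the methoxy member's reaction forwards and the acetyl member's backwards, on paper: the energy of that exchange is the methoxy member's reaction energy less the acetyl member's.

The step from the gas phase to the conductor-like model of toluene changes the reaction energy of the acetyl member by -0.3 kcal/mol and that of the methoxy member by -0.9 kcal/mol; the difference reads +2.1 kcal/mol in the gas phase and +1.5 kcal/mol in the conductor-like model of toluene and so changes by 0.6 kcal/mol.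

From 758 reactions of this class 837 pairs were formed and counted: signs aside, the median is 0.5 kcal/mol for a reaction energy's shift and 0.3 kcal/mol for a difference's change, and 0.7 kcal/mol bounds the change in eight pairs out of ten; of 574 pairs with a lower member in the gas phase, that member is still the lower in the conductor-like model of toluene in 541, the other one in none, and the call is too close in 33; the pairs counted for the class include this pair.

Given a further pair from this class, no correction is applied: the difference in the gas phase is taken over in the conductor-like model of toluene, and eight times out of ten that misses by 0.7 kcal/mol or less; in 541 of the 574 ranked pairs the lower member stays the same; a difference changes by 0.3 kcal/mol in the median, a reaction energy on its own shifts by 0.5 kcal/mol: more, though not twice as much; the accuracy of the continuum model is not what these counts test.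

The rule, applied to this pair, misses by 0.6 kcal/mol, within the 0.7 kcal/mol allowed; the acetyl member stays the lower member, in the gas phase and in the conductor-like model of toluene.

How often such an estimate holds was counted on some computed cases of the class; for further cases it may hold less often.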